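In `C[C:2]#[N+:6][C-:5](c1c(F)c(F)c(F)c(F)c1F)[CH:4]=[CH2:7]>>C[C:2]1=[N:6][C:5](c2c(F)c(F)c(F)c(F)c2F)=[CH:4][CH2:7]1`, C2-C7 is the one bond that has to be made, and three bonds change their order: C5-C4, C2-N6 and C4-C7. As drawn, from left to right, this step is a 1,5-electrocyclisation of a C-vinyl nitrile ylide.

The reactant is an open chain of five heavy atoms, running C2, N6, C5, C4, C7, with a substituent at each of the two carbons C2 and C5. C2 carries a methyl group and is joined to N6 by a triple bond. N6 bears the formal positive charge and has a single bond to C5. C5 bears the formal negative charge, and besides N6 it holds two carbon substituents: a pentafluorophenyl ring, with fluorine on all five of its free ring positions, and the vinyl group, whose inner carbon is C4. C4 carries one hydrogen and is joined by a double bond to C7, a methylene end with two hydrogens. C2 and C7 are thus the two ends of the chain.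

No bond of the reactant is lost outright in this step. The new bond C2-C7 closes the chain. C2-N6 becomes a double bond, C5-C4 rises to a double bond, and C4-C7 drops to a single bond. The product is a neutral five-membered ring: C2 now bears the methyl group, the imine nitrogen N6 and the methylene carbon C7, while C5 bears the pentafluorophenyl ring and stands between N6 and C4.

Barriers from the reactant at its lowest located minimum, in electronic energy, in the gas phase, on geometries optimised at B3LYP-D3(BJ)/def2-SVP. At M06-2X/def2-TZVP this step's barrier is 11.3 kcal/mol, at ωB97M-V/def2-TZVP 8.6 kcal/mol: a move by -2.7 kcal/mol. Eight of ten of the 39 steps of its class computed alike show a move between -3.2 kcal/mol and -2.6 kcal/mol, with a median of -2.8 kcal/mol: this step lies inside that span. Add the class's median to a barrier at M06-2X/def2-TZVP: in eight of ten or more of these steps the sum lay within 0.4 kcal/mol of the barrier at ωB97M-V/def2-TZVP; on a next step of the class allow for as much. On this step itself 11.3 kcal/mol with the median added gives 8.5 kcal/mol, 0.1 kcal/mol from the 8.6 kcal/mol at ωB97M-V/def2-TZVP: within that allowance; with nothing added the two barriers lie 2.7 kcal/mol apart; this step is itself among the 39 steps counted.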